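A: Start from the drawing, `C[CH2:7][O:8][CH2:5][C:2]#[CH:4]`. O8 sits between two carbons. On one side is C7, which carries a methyl group and the hydrogen H7. On the other side is the methylene C5, joined to C2, and C2 is triply bonded to the terminal carbon C4.

B: And the products?

A: `C[CH:7]=[O:8]` and `[CH2:4]=[C:2]=[CH2:5]`. H7 leaves C7, so C7-H7 breaks, and C4-H7 forms. O8-C5 breaks, which splits the molecule in two. C7-O8 rises to a double bond, C5-C2 rises to a double bond, and C2-C4 drops from a triple to a double bond.

B: Six atoms, then: H7, C7, O8, C5, C2, C4, closed into a ring at the transition state. What would one expect from that alone?

A: The forecaster reasoned that all the changes pass through a single cyclic transition state, so the path should run in one stage. It reasoned that a carbon-hydrogen bond and a carbon-oxygen bond must both be broken with only partial compensation from the new pi bonds, so the climb was expected to call for strong heating.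

B: And the sequence within the hydrogen transfer?

A: The forecaster argued that the hydrogen must leave C7 to approach C4, so C7-H7 should loosen before C4-H7 is made. The forecaster thought that the oxygen lone pairs would help weaken the donor bond. It also expected splitting one molecule into two to cost energy and the heavy-atom cleavage to come late, so the transition state should be late.

B: Fine. Before any number, the conventions.

A: For the energies, unless something else is named, an energy here is an electronic energy at B3LYP-D3(BJ)/def2-SVP in the gas phase, and a barrier is counted from the minimum at the reactant end of the path. For the bonds, the bond orders are of Wiberg's kind, in the IAO basis.

B: Then walk the path. Where do H7 and the ether bond stand on the way up?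

A: The calculation gives a point on the reactant side of the summit: at 24% of the stretch of the path in which the bonds change the electronic energy at B3LYP-D3(BJ)/def2-SVP in the gas phase is 31.2 kcal/mol above the minimum at the reactant end of the path, with C4-H7 at 1.61 Å (bond order 0.15), C7-H7 at 1.14 Å (0.78), O8-C5 at 1.62 Å (0.81).

B: Next I would look at the hydrogen between its two carbons, and at whether O8 still holds C5. Where is the summit itself?

A: According to the calculation, the transition state comes at 43% of the stretch of the path in which the bonds change. There, at the transition state, C7-H7 and C4-H7 are about equally far along.

B: How high is it?

A: The calculation gives a barrier of 40.7 kcal/mol in electronic energy above the minimum at the reactant end of the path at B3LYP-D3(BJ)/def2-SVP in the gas phase. A single-point energy on the same geometry gives a barrier of 47.8 kcal/mol in electronic energy above the minimum at the reactant end of the path at ωB97M-V/def2-TZVP//B3LYP-D3(BJ)/def2-SVP in the gas phase.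

B: Against the guess?

A: On the height, the blind forecast of 43.0 kcal/mol for the barrier in electronic energy above the minimum at the reactant end of the path at B3LYP-D3(BJ)/def2-SVP in the gas phase came out 2.3 kcal/mol too high.

B: Now just beyond the summit. Same three bonds.

A: The calculation finds that at 51% of the stretch of the path in which the bonds change the electronic energy at B3LYP-D3(BJ)/def2-SVP in the gas phase is 39.0 kcal/mol above the minimum at the reactant end of the path, with C4-H7 at 1.19 Å (bond order 0.67), C7-H7 at 1.56 Å (0.26), O8-C5 at 1.80 Å (0.43).

B: What of the midpoints of the two bonds to H7?

A: By the calculation, C7-H7 is half changed at 41% of the stretch of the path in which the bonds change, and C4-H7 is half changed at 42% of that stretch.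

B: So, the sequence?

A: On that question, the blind forecast that C7-H7 would change before C4-H7 along the path stays open: the calculation does not settle it.

B: And the position of the transition state?

A: Here the forecast that the transition state would be late does not hold: judged by how far the bond changes have come, the transition state is central.

B: That leaves the shape of the path.

A: On the shape, the forecast that the path would run in one stage holds: along the path the bonds change in one stage.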